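`C[N+:7](=[CH2:4])[CH2-:3].COC(=O)OC[C:5]#[CH:6]>>COC(=O)OC[C:5]1=[CH:6][CH2:4][N:7](C)[CH2:3]1`

`C[N+:7](=[CH2:4])[CH2-:3].c1cc(C[C:5]#[CH:6])co1>>C[N:7]1[CH2:4][CH:6]=[C:5](Cc2ccoc2)[CH2:3]1`

Taken from left to right as drawn, the one reaction is a 1,3-dipolar cycloaddition of an azomethine ylide to an alkyne and so is the other.

Both reactions start from the same azomethine ylide, `C[N+:7](=[CH2:4])[CH2-:3]`: N7 carries a methyl group and is bonded to C3 and C4, with a positive charge on N7 and a negative charge on C3. Its partner on the left-hand side is a terminal alkyne, with C6 as the end carbon holding a hydrogen and C5 as the inner carbon holding a methylene group. In the methoxycarbonyloxy member that alkyne is `COC(=O)OC[C:5]#[CH:6]`, and in the 3-furyl member it is `c1cc(C[C:5]#[CH:6])co1`. The right-hand side of each reaction is one molecule with a five-membered ring of C3, N7, C4, C6 and C5: `COC(=O)OC[C:5]1=[CH:6][CH2:4][N:7](C)[CH2:3]1` for the methoxycarbonyloxy member and `C[N:7]1[CH2:4][CH:6]=[C:5](Cc2ccoc2)[CH2:3]1` for the 3-furyl member. That ring has two new bonds, C4-C6 and C3-C5. No bond between labelled atoms is gone. C4-N7 drops to a single bond, C6-C5 is triple on the left and double on the right, and the charges on N7 and C3 are gone. The one changed group hangs on the methylene: the methoxycarbonyloxy member has a methoxycarbonyloxy group, joined through oxygen, and the 3-furyl member has a 3-furyl group, joined through a ring carbon. On both sides that methylene is bonded to C5, which puts the group one atom removed from C5.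

The four reaction energies are electronic energies, computed for the gas phase; both reaction energies are defined alike: the difference between the separate, relaxed molecules of the two sides, with the left-hand side subtracted; reactants and products keep the structures optimised at B3LYP-D3(BJ)/def2-SVP, at whichever level their energy is computed; lower means more negative or less positive, and a lower member is named only where the two differ by more than 1.0 kcal/mol.

At B3LYP/def2-SVP, -82.9 kcal/mol is computed as the reaction energy of the methoxycarbonyloxy member, -81.0 kcal/mol as that of the 3-furyl member, so that the methoxycarbonyloxy member lies 1.9 kcal/mol lower.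

Taken at B3LYP-D3(BJ)/def2-SVP, the reaction energy is -89.2 kcal/mol in the methoxycarbonyloxy member's case and -87.5 kcal/mol in the 3-furyl member's; the two differ by 1.7 kcal/mol, with the methoxycarbonyloxy member the lower.

Run the 3-furyl member's reaction forwards and the methoxycarbonyloxy member's backwards, on paper: the energy of that exchange is the 3-furyl member's reaction energy less the methoxycarbonyloxy member's.

The shifts from B3LYP/def2-SVP to B3LYP-D3(BJ)/def2-SVP are -6.3 kcal/mol (the methoxycarbonyloxy member) and -6.5 kcal/mol (the 3-furyl member): the difference goes from +1.9 kcal/mol to +1.7 kcal/mol, a change of 0.2 kcal/mol.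

From 374 reactions of this class 545 pairs were formed and counted: signs aside, the median is 7.2 kcal/mol for a reaction energy's shift and 0.6 kcal/mol for a difference's change, and 1.1 kcal/mol bounds the change in eight pairs out of ten; ranking is possible at B3LYP/def2-SVP for 483 pairs: at B3LYP-D3(BJ)/def2-SVP the ranking comes out the same in 462, opposite in none, too close to call in 21; that count includes this pair.

On a further pair from this class, carry the difference at B3LYP/def2-SVP over unchanged; eight times out of ten the difference at B3LYP-D3(BJ)/def2-SVP lies within 1.1 kcal/mol of that; the lower member stays the lower in 462 of 483 pairs that can be ranked; for a single reaction energy the median shift is 7.2 kcal/mol, two times the difference's 0.6 kcal/mol or more; the counts compare one setting with the other and give no verdict on either level.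

For this pair the rule is off by 0.2 kcal/mol, a miss within the 1.1 kcal/mol that covers eight pairs in ten; the methoxycarbonyloxy member stays the lower member, at B3LYP/def2-SVP and at B3LYP-D3(BJ)/def2-SVP.

How often such an estimate holds was counted on some computed cases of the class; for further cases it may hold less often.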